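Bonds to make and break, reading straight off the reaction `CS(=O)(=O)O[B:7](OS(C)(=O)=O)[CH2:2][C:6](C)=[O:8]>>CS(=O)(=O)O[B:7](OS(C)(=O)=O)[O:8][C:6](C)=[CH2:2]`: B7-O8 forms and B7-C2 breaks. Those are the only two drawn bonds that appear or vanish. One molecule stands on the left and one on the right, with the same atoms on both sides, so nothing enters and nothing leaves. As drawn, from left to right, this step is a 1,3-shift of boron from carbon to oxygen in an alpha-boryl ketone.

Now the account, atom by atom, for my own later use. The reactant is a ketone: C6 is the carbonyl carbon, double-bonded to O8, and it carries a methyl group on one side and the methylene carbon C2 on the other. C2 links C6 to boron, and apart from those two neighbours it carries two hydrogens. B7 has three neighbours in the reactant: C2 and two oxygens, each of those oxygens belonging to a methanesulfonate group. The boron on the left is therefore bonded to one carbon and two oxygens.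

In the product, B7 again has three neighbours, all of them oxygens: O8 and the same two methanesulfonate oxygens. O8 now bridges B7 and C6. C6 still carries its methyl group. C2-C6 rises to a double bond, and C2 ends as a terminal methylene with its two hydrogens. C6-O8 drops to a single bond.

What moves is the boron with its two methanesulfonate groups, from carbon C2 to oxygen O8, across the three-atom chain C2, C6, O8. Both ends of that chain are bonded to the central C6. The spectators are the methyl group on C6, the two hydrogens on C2 and both methanesulfonate groups, each with its sulfur carrying two oxo oxygens and a methyl group. All of these stay as drawn from left to right.

A bond's progress is the share made of its change in Wiberg bond order from end to end of the path; the energies, electronic, in the gas phase, at B3LYP-D3(BJ)/def2-SVP, count from the minimum at the reactant end of the path. 16.2 kcal/mol up to the saddle point, -9.2 kcal/mol from end to end of the path. The saddle point has B7-O8 at 1.48 Å (bond order 0.79) and B7-C2 at 1.93 Å (bond order 0.46). On the mean the two forming and breaking bonds have come 59% of their way at the saddle point; the 32 steps of its class computed alike show a median of 52%, eight of ten between 50% and 54%: this step lies over the upper end of that span. Up to a reaction energy of -14.0 kcal/mol, their median, these steps make up the more downhill half, with saddle points at a median of 51%; the other half at 52%: within a point of each other: in this class the two halves do not part; this step is of the less downhill half. Beside two other classes computed alike, from the most downhill on, each with its median reaction energy and the median of how far the bonds have come at its saddle points: 57 steps of the kind a 1,3-dipolar cycloaddition of an azomethine imine to an alkyne: -58.7 kcal/mol, 24%; this step's own class, 32 steps: -14.0 kcal/mol, 52%; 30 steps of the kind a four-centre elimination of a hydrogen halide: +14.2 kcal/mol, 50%. Eight of ten or more of the steps of this step's class keep within 2 points of its median; allow for as much on a next step of the class.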